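`CCC[C@@H:8]1[CH2:2][CH:3]=[N:4]1>>CCC/[CH:8]=[N:4]/[CH:3]=[CH2:2]`

`Fc1ccc([C@@H:8]2[CH2:2][CH:3]=[N:4]2)cc1>>Fc1ccc(/[CH:8]=[N:4]/[CH:3]=[CH2:2])cc1`

One class holds both reactions shown: taken from left to right as drawn, either one is a four-electron ring opening of a 1-azetine.

Both reactions share one core of four atoms, C2, C3, N4 and C8. On the left-hand side of each, these atoms make up a four-membered ring with a double bond between C3 and N4. In that ring C2 is a methylene carbon, C3 carries one hydrogen, and C8 is a stereocentre carrying one hydrogen and the varied group. On the right-hand side the ring is gone, and the same four atoms form an open chain in the sequence C2, C3, N4, C8. C2-C8 breaks. C2-C3 rises to a double bond, N4-C8 rises to a double bond, and C3-N4 drops to a single bond. C2 becomes a methylene end, the stereocentre at C8 is gone, and the new N4-C8 double bond is drawn with C3 and the varied group trans. That group is a propyl group in the propyl member and a 4-fluorophenyl group in the 4-fluorophenyl member. On both sides it stands directly on C8, an atom whose bonds change. In the 4-fluorophenyl member the fluorine sits on the benzene ring, at the carbon opposite the one bonded to C8.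

Two reaction energies within 1.0 kcal/mol of each other are too close to call; otherwise the more negative one is named as the lower; the reaction energies compared are electronic ones, for the gas phase; the four numbers rest on the structures optimised at B3LYP-D3(BJ)/def2-SVP; a reaction energy is, for both members, the difference between the reactant and the product, each at its lowest located minimum, left-hand side subtracted from right-hand side. The reaction energies at M06-2X/def2-TZVP are -7.9 kcal/mol (the propyl member) and -12.0 kcal/mol (the 4-fluorophenyl member); the difference comes to 4.1 kcal/mol, and the lower value belongs to the 4-fluorophenyl member. The propyl member's reaction energy at ωB97M-V/def2-TZVP amounts to -6.0 kcal/mol, the 4-fluorophenyl member's to -9.6 kcal/mol; the 4-fluorophenyl member's reaction energy is the lower of the two, by 3.6 kcal/mol. The 4-fluorophenyl member's reaction energy less the propyl member's equals the energy of an exchange on paper, in which the 4-fluorophenyl member's reaction runs forwards and the propyl member's backwards. Between M06-2X/def2-TZVP and ωB97M-V/def2-TZVP the shifts in reaction energy are +1.9 kcal/mol for the propyl member, +2.4 kcal/mol for the 4-fluorophenyl member; the difference between the two changes by 0.5 kcal/mol, from -4.1 kcal/mol to -3.6 kcal/mol. The count for this class covers 399 pairs built from 336 reactions: signs aside, the median is 2.1 kcal/mol for a reaction energy's shift and 0.2 kcal/mol for a difference's change, and 0.6 kcal/mol bounds the change in eight pairs out of ten; a lower member can be named at M06-2X/def2-TZVP in 296 pairs: at ωB97M-V/def2-TZVP the same member is lower in 273, the other in none, and the call is too close in 23; this pair is one of the pairs counted for the class. For one more pair from the class, carry the difference at M06-2X/def2-TZVP over unchanged; eight times out of ten the difference at ωB97M-V/def2-TZVP lies within 0.6 kcal/mol of that; the lower member stays the lower in 273 of 296 pairs that can be ranked; one reaction energy alone shifts by 2.1 kcal/mol in the median, at least double the 0.2 kcal/mol of a difference; agreement between the two settings is counted; the accuracy of either level is a separate matter. In this pair the difference changes by 0.5 kcal/mol, within the rule's 0.6 kcal/mol; and the 4-fluorophenyl member keeps the lower reaction energy from M06-2X/def2-TZVP to ωB97M-V/def2-TZVP.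

How often such an estimate holds was counted on some computed cases of the class; for further cases it may hold less often.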